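`C[C:6]([CH:8]=[CH2:1])=[CH2:4].C1CC[C:3](=[S:5])C1>>C[C:6]1=[CH:8][CH2:1][C:3]2(CCCC2)[S:5][CH2:4]1`

`O=C[C:6]([CH:8]=[CH2:1])=[CH2:4].C1CC[C:3](=[S:5])C1>>O=C[C:6]1=[CH:8][CH2:1][C:3]2(CCCC2)[S:5][CH2:4]1`

The two reactions drawn here belong to one class: read from left to right, each is a hetero-Diels-Alder reaction of a diene with a thiocarbonyl compound.

The single change between the two structures is the group on C6: the methyl member carries a methyl group there, the formyl member a formyl group, whose carbonyl carbon is bonded directly to C6. Everything else is shared. In each member the diene is a chain of four carbons, C1, C8, C6 and C4, with a double bond C1-C8 and a double bond C6-C4, and both of its ends are unsubstituted methylene carbons. The partner in both is cyclopentanethione, a five-membered carbocycle whose ring carbon C3 bears a double bond to sulfur S5. Two bonds form in both reactions: C1-C3 and C4-S5. None breaks as drawn. C1-C8 drops to a single bond, C6-C4 drops to a single bond and C3-S5 drops to a single bond, while C8-C6 rises to a double bond. C6 itself receives neither new bond; it stands directly next to C4, which receives the bond to S5, and it is one of the two inner carbons of the diene. Each product holds a six-membered ring with one sulfur atom in it, and this ring shares one spiro carbon with a five-membered carbocycle. In the products C3 is that spiro carbon, and the methyl or formyl group remains on C6, an alkene carbon of the new ring.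

The barriers are given in electronic energy, in the gas phase; no structure is optimised anew for either level: the geometries are those of B3LYP-D3(BJ)/def2-SVP; which barrier is the lower is said only for gaps over 1.0 kcal/mol; for either member a barrier is the height above the separated molecules. The barriers at B3LYP-D3(BJ)/def2-SVP are 10.2 kcal/mol for the methyl member and 6.0 kcal/mol for the formyl member: the formyl member has the lower barrier, by 4.2 kcal/mol. The methyl member comes to a barrier of 16.9 kcal/mol at ωB97M-V/def2-TZVP, the formyl member to one of 12.7 kcal/mol: the formyl member has the lower barrier, by 4.2 kcal/mol. From B3LYP-D3(BJ)/def2-SVP to ωB97M-V/def2-TZVP the methyl member's barrier moves by +6.7 kcal/mol and the formyl member's by +6.7 kcal/mol; the gap, the formyl member's barrier less the methyl member's, stays at -4.2 kcal/mol: unchanged to the tenth. Over 80 counted pairs, made of 107 reactions of this class, the sizes of the moves have these medians: 6.3 kcal/mol for a barrier, 0.4 kcal/mol for a gap; for eight of ten gaps the move is 0.8 kcal/mol or less; 57 of the pairs have a gap that is called at B3LYP-D3(BJ)/def2-SVP: at ωB97M-V/def2-TZVP the order is kept in 50 of these, turned round in none and too close to call in 7; the class's count takes in this pair too. With a further pair of the class in view, the gap at B3LYP-D3(BJ)/def2-SVP stands for the gap at ωB97M-V/def2-TZVP, give or take 0.8 kcal/mol in eight cases of ten; the barriers themselves move at least twice as far: 6.3 kcal/mol in the median against 0.4 kcal/mol; these numbers leave aside how near either level comes to the truth. This pair's own move of the gap, 0.0 kcal/mol, lies within the 0.8 kcal/mol that covers eight cases of ten; the formyl member has the lower barrier at B3LYP-D3(BJ)/def2-SVP and at ωB97M-V/def2-TZVP alike: the order holds.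

How often such an estimate holds was counted on some computed cases of the class; for further cases it may hold less often.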